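Look first at what hangs on the reacting carbons of `C/[CH:5]=[CH:9]/[CH:7]=[CH:1]/COC[CH:6]=[CH2:2]`. C5 carries a methyl group, and C9 and C7 carry only hydrogen. C1 carries a methylene of the ether, and C6 carries the other ether methylene. C2 is a bare terminal methylene end. C1 and C6 are thus tied together by a chain of methylene, oxygen and methylene. The drawn product is `C[C@H:5]1[CH2:2][C@@H:6]2COC[C@H:1]2[CH:7]=[CH:9]1`. Two bonds form, C1-C6 and C5-C2. C7-C9 rises to a double bond. C1-C7 drops to a single bond, C9-C5 drops to a single bond, and C6-C2 drops to a single bond. The product holds a six-membered carbon ring fused to a five-membered ring that contains the oxygen.

As drawn, from left to right, this step is an intramolecular Diels-Alder reaction.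

The forecaster reasoned that an unactivated diene and a plain terminal alkene would have no strong polarization to lower the barrier. It thought the tether would help by holding the partners nearby, but a short tether would twist the forming ring. The forecaster reasoned that the trans ring fusion would stretch the tether across the forming ring. The methyl group on C5 should add a small cost at its bond-forming end. The barrier would therefore stand above that of activated intermolecular cases. For the overall change, the forecaster judged that trading pi bonds for new sigma bonds would pay strongly in electronic energy. It expected the trans-fused pair of rings to take back part of that gain.

How high is the climb? Here the level is ωB97M-V/def2-TZVP//B3LYP-D3(BJ)/def2-SVP in the gas phase, energies are told in electronic energy and a barrier is measured from the reactant at its lowest located minimum, save where something else is named. The calculation finds a 27.3 kcal/mol barrier in electronic energy above the reactant at its lowest located minimum at ωB97M-V/def2-TZVP//B3LYP-D3(BJ)/def2-SVP in the gas phase. On that height, the blind forecast of 28.0 kcal/mol for the barrier in electronic energy above the reactant at its lowest located minimum at ωB97M-V/def2-TZVP//B3LYP-D3(BJ)/def2-SVP in the gas phase lies 0.7 kcal/mol over the calculated value and counts as a hit.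

Now for the other kinds of energy. With zero-point energy included, the saddle point sits at a 28.0 kcal/mol barrier in electronic energy with zero-point energy above the reactant at its lowest located minimum at ωB97M-V/def2-TZVP//B3LYP-D3(BJ)/def2-SVP in the gas phase. Enthalpy gives a 26.7 kcal/mol barrier in enthalpy above the reactant at its lowest located minimum at ωB97M-V/def2-TZVP//B3LYP-D3(BJ)/def2-SVP in the gas phase. The harmonic free energy gives a 30.8 kcal/mol barrier in free energy (harmonic, 1 atm) above the reactant at its lowest located minimum at ωB97M-V/def2-TZVP//B3LYP-D3(BJ)/def2-SVP in the gas phase. Treating the low modes after Grimme gives a 29.9 kcal/mol barrier in free energy (low modes after Grimme, 1 atm) above the reactant at its lowest located minimum at ωB97M-V/def2-TZVP//B3LYP-D3(BJ)/def2-SVP in the gas phase. The standard state of a free energy for a dissolved species is the reference concentration at which that species is counted. On the molar standard state, the harmonic treatment gives a 30.8 kcal/mol barrier in free energy (harmonic, 1 M) above the reactant at its lowest located minimum at ωB97M-V/def2-TZVP//B3LYP-D3(BJ)/def2-SVP in the gas phase. The same standard state with Grimme's low modes gives a 29.9 kcal/mol barrier in free energy (low modes after Grimme, 1 M) above the reactant at its lowest located minimum at ωB97M-V/def2-TZVP//B3LYP-D3(BJ)/def2-SVP in the gas phase.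

All of these start from the reactant at its lowest located minimum. The path itself begins at a minimum of its own. Counted from there, the saddle point stands at a 22.4 kcal/mol barrier in electronic energy above the minimum at the reactant end of the path at ωB97M-V/def2-TZVP//B3LYP-D3(BJ)/def2-SVP in the gas phase.

The step ends at the product. The path closes with a reaction energy of -39.3 kcal/mol in electronic energy between the minima at the two ends of the path at ωB97M-V/def2-TZVP//B3LYP-D3(BJ)/def2-SVP in the gas phase. The calculation also holds a reaction energy of -35.4 kcal/mol in electronic energy between the minima at the two ends of the path at B3LYP-D3(BJ)/def2-SVP in the gas phase. The last count is a reaction energy of -34.4 kcal/mol in electronic energy between the reactant and the product, each at its lowest located minimum at ωB97M-V/def2-TZVP//B3LYP-D3(BJ)/def2-SVP in the gas phase. The blind forecast of -40.0 kcal/mol for the reaction energy in electronic energy between the reactant and the product, each at its lowest located minimum at ωB97M-V/def2-TZVP//B3LYP-D3(BJ)/def2-SVP in the gas phase lies 5.6 kcal/mol under the calculated value.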